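`[cH:6]1[cH:3][n:2][n:4][cH:5][n:10]1.C[C:1](CO)=[CH2:9]>>C[C@@:1]1(CO)[C@H:3]2[CH:6]=[N:10][C@H:5]([N:4]=[N:2]2)[CH2:9]1`

`[cH:6]1[cH:3][n:2][n:4][cH:5][n:10]1.C[C:1](C=O)=[CH2:9]>>C[C@@:1]1(C=O)[C@H:3]2[CH:6]=[N:10][C@H:5]([N:4]=[N:2]2)[CH2:9]1`

As drawn, from left to right, either reaction is a Diels-Alder reaction of an azine with an alkene or allene.

One change separates the two structures: C1 carries a hydroxymethyl group in the hydroxymethyl member and a formyl group in the formyl member. Everything else is shared. The ring partner in both is a triazine, six-membered, running C6, C3, N2, N4, C5, N10 around the ring, with a hydrogen on each of the three carbons. The alkene partner has the double bond C1-C9: C9 is a methylene end, and C1 carries a methyl group and the varied group. Two bonds form, C3-C1 and C5-C9, so the alkene spans the ring carbons C3 and C5, which face each other across the ring. No bond is drawn as breaking. C1-C9 drops to a single bond. N2-N4 rises to a double bond, C6-N10 rises to a double bond, and C3-N2, N4-C5, C6-C3 and C5-N10 each drop to a single bond. The varied group sits directly on C1, an atom that gains a bond. Each product is a bicycle with bridgeheads C3 and C5, linked by three two-atom bridges: N2-N4, C6-N10 and C1-C9. C1 there holds the methyl group and the varied group.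

Two barriers that lie 1.0 kcal/mol or less apart count as too close to call; all barriers here are electronic energies in the gas phase; both levels use one set of geometries, optimised at B3LYP-D3(BJ)/def2-SVP; the two barriers have the same kind of zero: the separated molecules.

At B3LYP-D3(BJ)/def2-SVP the calculation gives 13.4 kcal/mol for the hydroxymethyl member and 16.5 kcal/mol for the formyl member; the gap is 3.1 kcal/mol, and the lower barrier is the hydroxymethyl member's.

At ωB97M-V/def2-TZVP one finds a barrier of 18.0 kcal/mol for the hydroxymethyl member and of 19.8 kcal/mol for the formyl member; the hydroxymethyl member's is the lower by 1.8 kcal/mol.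

Set against B3LYP-D3(BJ)/def2-SVP, ωB97M-V/def2-TZVP moves the hydroxymethyl member's barrier by +4.6 kcal/mol and the formyl member's by +3.3 kcal/mol: the gap (the formyl member's barrier less the hydroxymethyl member's) goes from +3.1 kcal/mol to +1.8 kcal/mol and so moves by 1.3 kcal/mol.

Over 406 counted pairs, made of 314 reactions of this class, by size, the median move is 4.0 kcal/mol for a barrier and 0.6 kcal/mol for a gap, and eight gaps of ten move by 1.5 kcal/mol or less; counted over the 254 pairs whose gap is called at B3LYP-D3(BJ)/def2-SVP: the same order at ωB97M-V/def2-TZVP in 202, the other order in 7, too close to call in 45; the count takes in this pair too.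

As for a further pair of this class, the gap at ωB97M-V/def2-TZVP is estimated as the gap at B3LYP-D3(BJ)/def2-SVP, plus or minus 1.5 kcal/mol in eight cases of ten; against a gap's 0.6 kcal/mol, a barrier's own median move is 4.0 kcal/mol: twice as much or more; what is counted is what the change of level does to a pair's gap, not the error of either level.

With 1.3 kcal/mol, the move of this pair's gap lies within the allowance of 1.5 kcal/mol; the hydroxymethyl member has the lower barrier at B3LYP-D3(BJ)/def2-SVP and at ωB97M-V/def2-TZVP alike: the order holds.

How often such an estimate holds was counted on some computed cases of the class; for further cases it may hold less often.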